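In `C#C[CH2:9][C@:2]1(C)C[NH:7]1` the ring carbon C2 carries four different partners: a methyl group, the ring methylene, the ring nitrogen N7 and the methylene C9, which leads on to a terminal alkyne. N7 is a secondary amine nitrogen, bonded to C2, to the ring methylene and to one hydrogen. C9 and N7 are thus both attached to C2 and have no bond to each other. In the product `C#C[CH2:9][NH+:7]1C[C-:2]1C` the propargyl group stands on nitrogen. The bond C2-C9 breaks and the bond C9-N7 forms, so C9 moves from one atom to its direct neighbour. The three-membered ring of carbon, carbon and nitrogen stays intact in the drawing. N7 is drawn there with a formal positive charge and C2 with a formal negative charge. At the saddle point the reacting atoms C2, C9 and N7 form a ring of three atoms.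

The saddle point and the minima on both sides of it were optimised at B3LYP-D3(BJ)/def2-SVP; every other level enters as a single point on those geometries. How high is the barrier of this shift, what does the charge-separated product cost, and by how much does the barrier move when the level is changed? One convention comes ahead of the energies: unless something else is named, an energy here is an electronic energy at B3LYP-D3(BJ)/def2-SVP in the gas phase, and a barrier is counted from the minimum at the reactant end of the path.

For the climb to the saddle point, with the saddle point and the minima on both sides kept as optimised at B3LYP-D3(BJ)/def2-SVP, the barrier in electronic energy above the minimum at the reactant end of the path in the gas phase comes to 107.9 kcal/mol at B3LYP/def2-SVP, 110.7 kcal/mol at M06-2X/def2-TZVP, 108.9 kcal/mol at ωB97M-V/def2-TZVP and 107.4 kcal/mol at B3LYP-D3(BJ)/def2-SVP.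

The reaction energies are taken in the same order of levels. At the geometry's own level the calculation gives a reaction energy of 59.0 kcal/mol in electronic energy between the minima at the two ends of the path at B3LYP-D3(BJ)/def2-SVP in the gas phase. With the dispersion term left out it gives a reaction energy of 58.5 kcal/mol in electronic energy between the minima at the two ends of the path at B3LYP/def2-SVP//B3LYP-D3(BJ)/def2-SVP in the gas phase. The next functional yields a reaction energy of 60.0 kcal/mol in electronic energy between the minima at the two ends of the path at M06-2X/def2-TZVP//B3LYP-D3(BJ)/def2-SVP in the gas phase, and the remaining one a reaction energy of 59.9 kcal/mol in electronic energy between the minima at the two ends of the path at ωB97M-V/def2-TZVP//B3LYP-D3(BJ)/def2-SVP in the gas phase.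

There remain the shifts of the barrier against the geometry's own level. Going from B3LYP-D3(BJ)/def2-SVP to B3LYP/def2-SVP//B3LYP-D3(BJ)/def2-SVP, in electronic energy in the gas phase, moves the barrier, counted from the minimum at the reactant end of the path, by 0.5 kcal/mol, which counts as about the same. Going from B3LYP-D3(BJ)/def2-SVP to M06-2X/def2-TZVP//B3LYP-D3(BJ)/def2-SVP, in electronic energy in the gas phase, raises the barrier, counted from the minimum at the reactant end of the path, by 3.3 kcal/mol. Going from B3LYP-D3(BJ)/def2-SVP to ωB97M-V/def2-TZVP//B3LYP-D3(BJ)/def2-SVP, in electronic energy in the gas phase, raises the barrier, counted from the minimum at the reactant end of the path, by 1.6 kcal/mol.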